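The forecaster had the structures, the bonds that change, the level and the medium. It had no number from the calculation. I begin from the same view: `Cc1ccc[n:7]c1.[CH2:8]1[O:1][O:2]1>>Cc1ccc[n+:7]([O-:1])c1.[CH2:8]=[O:2]`. The step drawn here, read from left to right, is an oxidation of a pyridine at nitrogen to its N-oxide by a dioxirane. Partner A is `Cc1ccc[n:7]c1`, which bears N7, and partner B is `[CH2:8]1[O:1][O:2]1`, which bears O1, O2 and C8.

I read the drawing before anything else. Partner A is a six-membered ring with one nitrogen and a methyl group on a ring carbon. Partner B is a three-membered ring. Its atoms are C8, O1 and O2. N7-O1 forms. O1-O2 breaks, and O1-C8 breaks. O2 stays on C8, and that bond rises to a double bond. So one bond forms and two break. On the right, N7 bears a formal positive charge and O1 a formal negative one.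

Now the forecaster's line of thought. The forecaster pictured the lone pair of N7 attacking O1 along the line of the O1-O2 bond. It reasoned that the electron pair would slide onto O2 as that bond ruptured. The forecaster argued that a weak peroxide bond would be traded for a strong carbon-oxygen double bond. It concluded that the step should release much energy and that the saddle point should come early. The forecaster expected O1-O2 to be stretched at the saddle point. It expected O1-C8 to stay comparatively intact, since that bond should break only as the carbonyl forms. The forecaster thought the methyl group a mild donor that should help N7 a little. It judged a pyridine nitrogen a weaker nucleophile than a trialkylamine nitrogen. The forecaster assumed that bringing two molecules together would add to the free energy barrier. It concluded with one figure for that barrier.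

I turn to the calculation and settle the geometry before anything else. Take O1-O2. The path opens with O1-O2 at 1.49 Å at the reactant end of the path, and the saddle point has O1-O2 at 1.95 Å at the transition state. The forecast of 1.95 Å for O1-O2 proved exactly right, which counts as a hit.

Now O1-C8. The path opens with O1-C8 at 1.38 Å at the reactant end of the path, and the saddle point has O1-C8 at 1.45 Å at the transition state. The forecast of 1.60 Å for O1-C8 proved 0.15 Å too long, which counts as a hit.

That leaves N7-O1. The saddle point holds N7-O1 at 1.77 Å, and the path ends with N7-O1 at 1.28 Å at the product end of the path.

Lengths alone leave me short of a scale, so I want bond orders. The bond orders are of Wiberg's kind, in the IAO basis and the charges are IAO charges, at B3LYP-D3(BJ)/def2-SVP. The saddle point carries a bond order of 0.51 for N7-O1 at the transition state, a bond order of 0.44 for O1-O2 and a bond order of 0.84 for O1-C8. The bond that stays, O2-C8, stands with a bond order of 1.19 for O2-C8.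

How far has each bond come? N7-O1 has covered 41% of the way to its product bond order, and O1-O2 has covered 56% of the way to its product bond order. O1-C8 has covered 14% of the way to its product bond order, and the three forming and breaking bonds have made 37% of their change in bond order on average. The blind forecast that the transition state would be early holds: the saddle point is early.

On the sequence, along the path O1-O2 changes before O1-C8, and the path runs in one stage.

Next I follow the electrons. Partner A has given up 0.49 e of charge at the transition state, and partner B has taken up 0.49 e of charge at the transition state. Atom by atom, the count runs from -0.28 e on N7 at the reactant end of the path to 0.00 e on N7 at the transition state. On the other side of the transfer, it runs from -0.23 e on O2 at the reactant end of the path to -0.49 e on O2 at the transition state. Now the frontier orbitals. The gap from the HOMO of partner B to the LUMO of partner A at B3LYP-D3(BJ)/def2-SVP, 6.8 eV, is larger than the gap from the HOMO of partner A to the LUMO of partner B at B3LYP-D3(BJ)/def2-SVP, 6.1 eV.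

Only the energies remain. The setting, unless another is named: free energy (harmonic, 1 M), ωB97M-V/def2-TZVP//B3LYP-D3(BJ)/def2-SVP, the gas phase, with a barrier measured from the separated molecules. I take the two ends of the step, and the calculation places them at a reaction energy of -28.3 kcal/mol at ωB97M-V/def2-TZVP//B3LYP-D3(BJ)/def2-SVP in the gas phase, in free energy (harmonic, 1 M), between the separate, relaxed molecules of the two sides.

What does the saddle point cost each partner? The electronic distortion energy of partner A at B3LYP-D3(BJ)/def2-SVP in the gas phase, 1.6 kcal/mol, is smaller than that of partner B, 33.0 kcal/mol. Against that stands an electronic interaction energy of -25.2 kcal/mol between the two distorted partners at the transition state at B3LYP-D3(BJ)/def2-SVP in the gas phase.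

Now the climb itself. Its electronic form comes out as a barrier of 9.3 kcal/mol at B3LYP-D3(BJ)/def2-SVP in the gas phase, in electronic energy, above the separated molecules.

The quantity I came for is a barrier of 28.1 kcal/mol at ωB97M-V/def2-TZVP//B3LYP-D3(BJ)/def2-SVP in the gas phase, in free energy (harmonic, 1 M), above the separated molecules. The blind forecast of 18.0 kcal/mol for the barrier in free energy (harmonic, 1 M) above the separated molecules at ωB97M-V/def2-TZVP//B3LYP-D3(BJ)/def2-SVP in the gas phase proved 10.1 kcal/mol too low.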